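`[CH2:7]=[N+:8]=[N-:6].O=[N+]([O-])/[CH:4]=[CH:1]/C1CC1>>O=[N+]([O-])[C@H:4]1[CH2:7][N:8]=[N:6][C@@H:1]1C1CC1`

`[CH2:7]=[N+:8]=[N-:6].CC/[CH:1]=[CH:4]/[N+](=O)[O-]>>CC[C@H:1]1[N:6]=[N:8][CH2:7][C@@H:4]1[N+](=O)[O-]`

Each of the two reactions drawn here, read from left to right, is a 1,3-dipolar cycloaddition of a diazo compound to an alkene.

The cyclopropyl member and the ethyl member differ at one place: the group on C1, a cyclopropyl ring in the one and an ethyl chain in the other. The diazo partner is diazomethane in both: C7 is its methylene carbon, N8 the central nitrogen with the positive formal charge, N6 the terminal nitrogen with the negative one. The alkene partner has C1 and C4 as its two double-bonded carbons, each with one hydrogen, and a nitro group on C4. In both members, two bonds form, C7-C4 and N6-C1, and no bond is drawn as breaking outright. C7-N8 drops to a single bond, and C4-C1 drops to a single bond. The varied group stands directly on C1, an atom that gains a bond, and C1 is the neighbour of C4, which holds the nitro group. Each product is a five-membered ring of C1, C4, C7, N8 and N6, with a double bond drawn between the two nitrogens. C7 is now a ring methylene, C1 and C4 are drawn as stereocentres, and both substituents stay where they were.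

All barriers here are electronic energies from one level, B3LYP-D3(BJ)/def2-SVP; both members' barriers are counted from the separated molecules; both media are asked on one set of geometries, optimised in the gas phase; gaps of 1.0 kcal/mol or less are left uncalled.

The cyclopropyl member's barrier stands at 10.7 kcal/mol and the ethyl member's at 9.6 kcal/mol in the gas phase; between the two lies a gap of 1.1 kcal/mol, the ethyl member being the lower.

In a conductor-like polarizable continuum model of acetonitrile, the cyclopropyl member has a barrier of 11.7 kcal/mol and the ethyl member one of 10.2 kcal/mol, a gap of 1.5 kcal/mol with the ethyl member as the lower.

With the change of medium the cyclopropyl member's barrier moves by +1.0 kcal/mol and the ethyl member's by +0.6 kcal/mol; the ethyl member's barrier less the cyclopropyl member's makes a gap of -1.1 kcal/mol before the change and of -1.5 kcal/mol after, a move of 0.4 kcal/mol.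

For the 120 pairs counted in this class, which 137 reactions make up, the same change of medium moves a barrier by 0.8 kcal/mol in the median and a pair's gap by 0.5 kcal/mol, sizes without sign; eight of ten gaps move by 1.1 kcal/mol or less; 100 of the pairs have a gap that is called in the gas phase: in the conductor-like model of acetonitrile the order is kept in 95 of these, turned round in none and too close to call in 5; this pair is one of those counted.

Should a further pair of this class come up, what the gap is in the gas phase serves as the estimate in the conductor-like model of acetonitrile, and 1.1 kcal/mol is what eight of ten keep within; against a gap's 0.5 kcal/mol, a barrier's own median move is 0.8 kcal/mol: more, but not twice as much; these numbers are on the change of medium alone, not on how true the continuum model is.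

Worked on this pair: a move of 0.4 kcal/mol, within the 1.1 kcal/mol that eight of ten keep; and the order stands: the lower barrier is the ethyl member's in the gas phase and in the conductor-like model of acetonitrile.

How often such an estimate holds was counted on some computed cases of the class; for further cases it may hold less often.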